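Start with the groups on this step as drawn: `[H]/N=[C:5](N)\[C:8](N)=[CH:1]/[C:6](C)=O>>[H]/N=[C:5](/N)[C:6](C)=O.N[C:8]#[CH:1]`. Steps of two public data sets, computed anew, with the same pattern of forming, breaking and order-changing bonds between the same elements make up its class. The reactant is one open molecule built on a chain of four carbons, running C5, C8, C1, C6. C5, at one end of the chain, carries an amino group and a double bond to a nitrogen that bears one hydrogen. C8, its neighbour, carries a second amino group and a double bond to C1. C1 carries one hydrogen and the single bond to C6. C6, at the other end of the chain, is a ketone carbon with its oxygen and a methyl group. All four reacting atoms are carbon, and each of them has a group of its own that stays with it through the step: no bond to nitrogen, oxygen or hydrogen is made or broken, and the carbon-nitrogen double bond at C5 stands in the reactant and in the product alike.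

The step cuts this one molecule into two. C5-C6 forms and joins the two ends of the chain. C5-C8 breaks, C6-C1 breaks, and C8-C1 rises to a triple bond. At the saddle point the reacting atoms C5, C6, C1 and C8 form a ring of four atoms. One product is a ketone with its carbonyl carbon now bonded straight to the carbon that bears the amino group and the imine nitrogen. The other is a small alkyne, with one hydrogen at one end of the triple bond and an amino group at the other.

Gas phase, electronic energies, barriers from the minimum at the reactant end of the path; the geometries come from B3LYP-D3(BJ)/def2-SVP. This step's barrier is 93.9 kcal/mol at M06-2X/def2-TZVP and 94.3 kcal/mol at ωB97M-V/def2-TZVP: it moves by +0.4 kcal/mol. In its class, 64 steps computed alike, the same change comes to -0.1 kcal/mol in the median and to between -2.3 kcal/mol and +1.7 kcal/mol in eight of ten: this step lies inside that span. The class's median move, -0.1 kcal/mol, is small: what counts on a next step of this class computed alike is the allowance: the barrier at M06-2X/def2-TZVP with the median added came within 2.2 kcal/mol of the barrier at ωB97M-V/def2-TZVP in eight of ten or more of these steps. On this step itself 93.9 kcal/mol with the median added gives 93.8 kcal/mol, 0.5 kcal/mol from the 94.3 kcal/mol at ωB97M-V/def2-TZVP: within that allowance; with nothing added the two barriers lie 0.4 kcal/mol apart; this step is itself among the 64 steps counted.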